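As drawn, the reactant `C1CC12[C@H]1C[N:7]1[CH2:4]2` holds a tertiary nitrogen, N7, shared by a three-membered ring and a four-membered ring. C4 is a methylene carbon of the four-membered ring: it is bonded to N7 on one side and to a spiro carbon on the other, and that spiro carbon also belongs to a cyclopropane. H4 is a hydrogen on C4. In the product `C1CC12[C@H]1C[NH+:7]1[CH-:4]2` the same hydrogen is bonded to N7, which now carries a formal positive charge, while C4 keeps a single hydrogen and carries a formal negative charge. Two bonds change in this step: C4-H4 breaks and N7-H4 forms. The carbon skeleton and all three rings are drawn unchanged on both sides. C4 and N7 are directly bonded, so the hydrogen passes between neighbouring atoms, and at the saddle point the reacting atoms C4, H4 and N7 form a ring of three atoms.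

How high is the barrier for such a shift, how much energy separates the two minima, and how much do both numbers move when the level of theory is changed while the geometries are kept? For what comes next, the level is B3LYP-D3(BJ)/def2-SVP in the gas phase and the energies are given in electronic energy, unless something else is named; a barrier is counted from the minimum at the reactant end of the path. For the climb the calculation gives an 86.8 kcal/mol barrier in electronic energy above the minimum at the reactant end of the path at B3LYP-D3(BJ)/def2-SVP in the gas phase. Across the step it gives a reaction energy of 58.9 kcal/mol in electronic energy between the minima at the two ends of the path at B3LYP-D3(BJ)/def2-SVP in the gas phase.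

The other levels are single points on these optimised structures. The same functional and basis set, taken here in the form that lacks the correction term, comes next, and there the calculation gives an 86.9 kcal/mol barrier in electronic energy above the minimum at the reactant end of the path at B3LYP/def2-SVP//B3LYP-D3(BJ)/def2-SVP in the gas phase. In the calculation, going from B3LYP-D3(BJ)/def2-SVP to B3LYP/def2-SVP//B3LYP-D3(BJ)/def2-SVP, in electronic energy in the gas phase, moves the barrier, counted from the minimum at the reactant end of the path, by 0.1 kcal/mol, which counts as about the same. For the two minima this level yields a reaction energy of 59.2 kcal/mol in electronic energy between the minima at the two ends of the path at B3LYP/def2-SVP//B3LYP-D3(BJ)/def2-SVP in the gas phase.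

The two remaining levels change both functional and basis set. One of them gives an 88.4 kcal/mol barrier in electronic energy above the minimum at the reactant end of the path at M06-2X/def2-TZVP//B3LYP-D3(BJ)/def2-SVP in the gas phase, alongside a reaction energy of 58.5 kcal/mol in electronic energy between the minima at the two ends of the path at M06-2X/def2-TZVP//B3LYP-D3(BJ)/def2-SVP in the gas phase. According to the calculation, going from B3LYP-D3(BJ)/def2-SVP to M06-2X/def2-TZVP//B3LYP-D3(BJ)/def2-SVP, in electronic energy in the gas phase, raises the barrier, counted from the minimum at the reactant end of the path, by 1.7 kcal/mol. The other gives an 88.3 kcal/mol barrier in electronic energy above the minimum at the reactant end of the path at ωB97M-V/def2-TZVP//B3LYP-D3(BJ)/def2-SVP in the gas phase, alongside a reaction energy of 58.3 kcal/mol in electronic energy between the minima at the two ends of the path at ωB97M-V/def2-TZVP//B3LYP-D3(BJ)/def2-SVP in the gas phase. According to the calculation, going from B3LYP-D3(BJ)/def2-SVP to ωB97M-V/def2-TZVP//B3LYP-D3(BJ)/def2-SVP, in electronic energy in the gas phase, raises the barrier, counted from the minimum at the reactant end of the path, by 1.5 kcal/mol.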